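Question: in the step below, which bonds change, and how high is its barrier?

The reactant, `C[N+:3](C)([O-:6])[CH:8]1CC(C(F)(F)F)(C(F)(F)F)[CH2:5]1`, is a tertiary amine oxide on a four-membered carbon ring. Nitrogen N3 carries a formal positive charge, two methyl groups, ring carbon C8 and oxygen O6, which has a formal negative charge. Besides N3, C8 bears one hydrogen and is bonded to C5 and to a ring methylene. C5 is a second ring methylene, and one of its two hydrogens is named H5. The other ring neighbour of C5 is the quaternary carbon with two trifluoromethyl groups, and this carbon closes the ring through the methylene on C8. O6 and H5 are joined through the chain of N3, C8 and C5.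

The whole reaction is `C[N+:3](C)([O-:6])[CH:8]1CC(C(F)(F)F)(C(F)(F)F)[CH2:5]1>>C[N:3](C)[OH:6].FC(F)(F)C1(C(F)(F)F)C[CH:8]=[CH:5]1`.

As drawn, from left to right, this step is a Cope elimination.

H5-C5 breaks and H5-O6 forms. C8-N3 breaks, and the right-hand side consists of two neutral molecules. In `C[N:3](C)[OH:6]`, a hydroxylamine, N3 and O6 carry no formal charge, and O6 bears the former H5. In `FC(F)(F)C1(C(F)(F)F)[CH:5]=[CH:8]C1`, a cyclobutene, C5-C8 rises to a double bond, and C5 and C8 each bear one hydrogen.

Both barriers count from the reactant at its lowest located minimum, at B3LYP-D3(BJ)/def2-SVP, with geometries and harmonic frequencies of that level, as an ideal gas at 298.15 K and 1 atm; in this class one molecule passes through the saddle point.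

Three terms lead from the electronic barrier to the free energy of activation: zero-point energy, thermal enthalpy, and minus the temperature times the entropy, each as a change.

In electronic energy the barrier is 23.5 kcal/mol, in free energy 19.2 kcal/mol: this step's correction comes to -4.3 kcal/mol.

By itself the entropy term is -0.3 kcal/mol: on one molecule's way to the saddle point, translation and nearly all rotation stay as they were.

Among 86 steps of this class the correction runs from -5.5 kcal/mol to -3.5 kcal/mol in four cases of five, with -4.5 kcal/mol as its median; the step told here lies inside that range.

An estimate for a further step of the class: its electronic barrier with 4.5 kcal/mol taken off, give or take 1.0 kcal/mol; at least four counted steps in five bear that out.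

23.5 kcal/mol less 4.5 kcal/mol leaves 19.0 kcal/mol; computed: 19.2 kcal/mol; the gap, 0.2 kcal/mol, lies inside the margin.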